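`COCC[N+:7]([B-:4](F)(F)[CH2:3][CH:5]=[CH2:9])=[CH2:1]`

The ring to watch runs through six atoms, C1, N7, B4, C3, C5 and C9: `COCC[N+:7]([B-:4](F)(F)[CH2:3][CH:5]=[CH2:9])=[CH2:1]>>COCC[N:7]([B:4](F)F)[CH2:1][CH2:9][CH:5]=[CH2:3]`. The step drawn here, read from left to right, is a transfer of the allyl group from boron to the imine carbon within the adduct of an allylborane with an imine, over a ring of six, giving an aminoborane. In the starting adduct, N7 is drawn with a plus sign, holds the methoxyethyl chain and is doubly bonded to the methylene carbon C1. B4 is drawn with a minus sign and holds two fluorines and the allyl group, attached through C3. C9 is the terminal carbon of that allyl group. Reading across the drawing, C9-C1 forms and C3-B4 breaks. C9-C5 drops to a single bond, C5-C3 rises to a double bond, and N7-C1 drops to a single bond.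

Charges are IAO charges and bond orders are Wiberg bond orders in the IAO basis, at B3LYP-D3(BJ)/def2-SVP. With that settled, a chemist planning this step has some plain questions. How long are the two key bonds at the saddle point, and how far has each come? Where does that place the saddle point between the two ends? What happens to the charge on C1? How high is the climb, and where does the step end?

The optimised structure has the six atoms in a chair, with 2.10 Å for C9-C1 and 1.81 Å for C3-B4 at the transition state. For scale, the two ends of the path offer a C9-C1 distance of 1.54 Å at the product end of the path and a C3-B4 distance of 1.64 Å at the reactant end of the path. In terms of progress, C9-C1 has made 42% of its change in bond order at the transition state, and C3-B4 has made 30% of its change in bond order. On average the two forming and breaking bonds stand at 36% of their change in bond order. On the nitrogen side of the ring, the saddle point has a bond order of 1.41 for N7-C1 and a bond order of 0.86 for B4-N7. The transition state is early, and along the path the bonds change in one stage. Turning to C1, the calculation has a charge of -0.04 e on C1 at the reactant end of the path, set against a charge of -0.09 e on C1 at the transition state.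

Now the energy, where the level is ωB97M-V/def2-TZVP//B3LYP-D3(BJ)/def2-SVP in the gas phase, the energies are given in enthalpy and a barrier is counted from the minimum at the reactant end of the path, unless something else is named. For the climb, the calculation gives a 9.1 kcal/mol barrier at ωB97M-V/def2-TZVP//B3LYP-D3(BJ)/def2-SVP in the gas phase, in enthalpy, above the minimum at the reactant end of the path. What does a polar medium such as acetonitrile do to it? Going from the gas phase to the SMD (solvation model based on density) continuum model of acetonitrile at B3LYP-D3(BJ)/def2-SVP, in electronic energy, raises the barrier, counted from the reactant at its lowest located minimum, by 1.8 kcal/mol. The step ends with a -21.1 kcal/mol reaction energy at ωB97M-V/def2-TZVP//B3LYP-D3(BJ)/def2-SVP in the gas phase, in enthalpy, between the minima at the two ends of the path.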